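The groups on the reacting atoms can be read straight from the drawing: `C[C:7]1(C)[N:8]=[N:6][C:2](CC(F)F)(CC(F)F)[S:4]1>>C[C:7](C)=[S+:4][C-:2](CC(F)F)CC(F)F.[N:8]#[N:6]`. The step drawn here, read from left to right, is a loss of dinitrogen from a 2,5-dihydro-1,3,4-thiadiazole to a reactive thiocarbonyl ylide, which goes on to a thiirane in the Barton-Kellogg olefination.

The starting molecule, `C[C:7]1(C)[N:8]=[N:6][C:2](CC(F)F)(CC(F)F)[S:4]1`, is a five-membered ring made of one sulfur, two nitrogens and two carbons. C7 carries two methyl groups. C2 carries two difluoroethyl side chains, each joined to C2 through its methylene end, with the two fluorines on the next carbon out. Each of these two ring carbons is bonded to one nitrogen and to S4, and neither bears a hydrogen. N8 and N6 are joined to each other by a double bond and carry no substituent. S4 stands between C7 and C2 and carries no substituent either.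

Two bonds break in this step: C7-N8 and N6-C2. The two nitrogens leave as one molecule, `[N:8]#[N:6]`, in which N8-N6 rises to a triple bond. The other product, `C[C:7](C)=[S+:4][C-:2](CC(F)F)CC(F)F`, is an open chain with sulfur in the middle. In it, C7-S4 rises to a double bond, S4 now bears a formal positive charge, and C2 bears a formal negative charge on three bonds.

The class here is one where one molecule passes through the saddle point; the barriers stand above the reactant at its lowest located minimum, and B3LYP-D3(BJ)/def2-SVP, gas phase, supplied energies, geometries and harmonic frequencies. The zero-point energy is the vibrational energy left at absolute zero; the saddle point's share less the starting point's is added to the electronic barrier. This step shows 30.7 kcal/mol as electronic barrier and 28.1 kcal/mol with zero-point energy, hence a correction of -2.6 kcal/mol. The median of the corrections over 36 counted steps of this class is -2.5 kcal/mol; between -2.8 kcal/mol and -2.3 kcal/mol lie four of five; the step told here lies inside that range. With only the electronic barrier of a further step in hand: take off 2.5 kcal/mol, keep 0.3 kcal/mol as margin; at least four of five counted steps lay inside. Tried on this step: 30.7 kcal/mol with 2.5 kcal/mol taken off comes to 28.2 kcal/mol; the calculation gives 28.1 kcal/mol: 0.1 kcal/mol off, inside the margin.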